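`CCCCC[S@@H+:7][Si-:1](C)C`

A straight pentyl chain and H7 sit on S7, two methyl groups sit on Si1, and S7 and Si1 are bonded to each other in `CCCCC[S@@H+:7][Si-:1](C)C>>CCCCC[S:7][SiH:1](C)C`. The step drawn here, read from left to right, is a shift of a hydrogen from sulfur to silicon in the Lewis adduct of a silylene with a single thiol molecule, the second half of the insertion into the S-H bond, computed in the gas phase. The left-hand molecule is that adduct, with a formal plus charge on S7 and a formal minus charge on Si1. As drawn there, S7 has three partners: the end carbon of the pentyl chain, H7 and Si1. Si1 also has three: the two methyl carbons and S7. The labelled drawing marks S7 as a stereocentre on this side. The right-hand molecule is pentyl dimethylsilyl sulfide, a neutral compound with no formal charge on any atom. Its S7 has two partners, the pentyl chain and Si1, and its Si1 has four, the two methyl groups, S7 and the former H7. H7 passes from S7 to Si1, its direct neighbour: the S7-H7 bond breaks and the new Si1-H7 bond forms. The energies are electronic, in the gas phase; both levels are run on one set of geometries, from B3LYP-D3(BJ)/def2-SVP; each reaction energy is taken between the reactant and the product, each at its lowest located minimum. For this step the calculation gives a reaction energy of -52.6 kcal/mol at B3LYP-D3(BJ)/def2-SVP and of -54.2 kcal/mol at ωB97M-V/def2-TZVP; the shift is -1.6 kcal/mol. In this class, with 141 steps counted, the same change of level shifts the reaction energy by -1.7 kcal/mol in the median, by -2.5 kcal/mol to -0.9 kcal/mol in eight of ten; this step is not among those counted; it lies inside that span. With a further step of this class in hand, take 1.7 kcal/mol off the value at B3LYP-D3(BJ)/def2-SVP, and the result estimates that step's reaction energy at ωB97M-V/def2-TZVP, usually to within 0.8 kcal/mol, as far as that span reaches from the median; what the margin covers is the shift's spread among the counted steps, not the error of either level. On this step: -52.6 kcal/mol less 1.7 kcal/mol gives -54.3 kcal/mol; at ωB97M-V/def2-TZVP the calculation gives -54.2 kcal/mol; the two values lie 0.1 kcal/mol apart, inside the margin; the rule aside, 1.6 kcal/mol separates the value at B3LYP-D3(BJ)/def2-SVP from the value at ωB97M-V/def2-TZVP.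

How often such an estimate holds was counted on some computed cases of the class; for further cases it may hold less often.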